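Student: In this rearrangement of the ester-bearing diene, where does the transition state sit on the path, and do the two carbon-carbon bonds change at one moment or in sequence?

Tutor: Let us start with what the drawing shows. The reactant is `CCOC(=O)[C@@H:3]([CH2:7][CH:6]=[CH2:4])[CH:1]=[CH2:8]`. C3 is a stereocentre that carries three carbon groups: the ethyl ester group, a vinyl group made of C1 and C8, and an allyl group made of C7, C6 and C4. Walk along the chain C8, C1, C3, C7, C6, C4 and you have six carbons with a double bond at each end. The product is `CCOC(=O)/[CH:3]=[CH:1]/[CH2:8][CH2:4][CH:6]=[CH2:7]`. To get there, C7-C3 breaks and C4-C8 forms. C3-C1 rises to a double bond and so does C6-C7. C1-C8 drops to a single bond, and C4-C6 does likewise. In the product the ester group is attached to a carbon of the C3-C1 double bond. At the transition state the reacting atoms form a ring of six atoms, and the path treated here is the boat one, with the ester carbonyl group s-cis to the emerging C3-C1 double bond.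

What would one say with the structures alone in hand? A forecaster reasoned that the ester group on C3 should stabilise partial-radical character developing there. It reasoned further that the carbonyl would begin to conjugate with the emerging double bond, so that bond breaking should run ahead of bond making. For the height of the climb, the forecaster thought of a parent chair rearrangement, expected some relief from the ester group, and expected a penalty for the boat shape. The forecaster judged the gain from conjugation to be moderate, so the saddle point should lie midway. The forecaster pictured a single pass through one transition state, and no intermediate or shoulder was expected.

Now walk the path. Two conventions are needed: energies are given in electronic energy at B3LYP-D3(BJ)/def2-SVP in the gas phase, unless something else is named, and a barrier is counted from the minimum at the reactant end of the path, and by bond order is meant the Wiberg bond order in the IAO basis, by charge the IAO charge.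

Look at the two ends of the chain and at the bond at C3 near the reactant end of the stretch: at 2% of the stretch of the path in which the bonds change the electronic energy at B3LYP-D3(BJ)/def2-SVP in the gas phase is 15.5 kcal/mol above the minimum at the reactant end of the path, with C4-C8 at 2.75 Å (bond order 0.03), C7-C3 at 1.70 Å (0.87).

Next, watch for the top. There the calculation places a 33.7 kcal/mol barrier in electronic energy above the minimum at the reactant end of the path at B3LYP-D3(BJ)/def2-SVP in the gas phase. On the same geometries a second functional yields a 42.3 kcal/mol barrier in electronic energy above the minimum at the reactant end of the path at ωB97M-V/def2-TZVP//B3LYP-D3(BJ)/def2-SVP in the gas phase. On the height, then: the blind forecast of 37.0 kcal/mol for the barrier in electronic energy above the minimum at the reactant end of the path at B3LYP-D3(BJ)/def2-SVP in the gas phase was 3.3 kcal/mol too high.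

As for the place of the saddle point, the blind forecast that the transition state would be central holds: judged by how far the bond changes have come, the transition state is central.

Your second question concerned the sequence. The forecast that C7-C3 would change before C4-C8 along the path holds: along the path C7-C3 changes before C4-C8.

What remains is the number of passes the path needs. The forecast that the path would run in one stage holds: the path runs in one stage.

Finally, turn to the product end of the stretch and look at the same atoms again: at 97% of the stretch of the path in which the bonds change the electronic energy at B3LYP-D3(BJ)/def2-SVP in the gas phase is 12.9 kcal/mol above the minimum at the reactant end of the path, with C4-C8 at 1.70 Å (bond order 0.89), C7-C3 at 2.67 Å (0.03).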